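The step is drawn as `[CH2:7]=[CH:5][CH:1]=[CH2:6].CC[C:8]#[C:3]C(=O)OC>>CC[C:8]1=[C:3](C(=O)OC)[CH2:6][CH:1]=[CH:5][CH2:7]1`. On the alkyne, C3 carries the ester group and C8 carries an ethyl group, so each of the two reacting alkyne carbons bears a different substituent. On the other partner, the reacting atoms C6 and C7 are unsubstituted methylene ends, and the inner carbons C1 and C5 bear only hydrogen. Reading from left to right, two bonds form, C7-C8 and C6-C3. C5-C1 rises to a double bond, while C7-C5 and C1-C6 drop to single bonds and C8-C3 drops from a triple to a double bond. The product holds a six-membered ring with the ethyl and ester groups on neighbouring ring carbons.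

As drawn, from left to right, this step is a Diels-Alder reaction with an alkyne as the dienophile. Turning an acyl group about its bond to the alkyne carbon can give more than one saddle point, and this record holds one, so its barrier is not shown to be the lowest; in a check of twelve reactions of ester and ketone alkynes (b3lyp-d3bj with def2-svp, three starts each, one group turned) two or three were found, the next within 1.0 kcal per mol of the lowest on ten.

The saddle point and the minima on both sides were optimised at B3LYP-D3(BJ)/def2-SVP. At the saddle point, the reacting atoms form a ring of six atoms. How high does this saddle point lie, and how far does the barrier differ from one level to the next? What follows is electronic energy at B3LYP-D3(BJ)/def2-SVP in the gas phase wherever nothing else is named, with each barrier counted from the separated molecules. The climb from the two molecules to the saddle point comes to a barrier of 15.1 kcal/mol above the separated molecules, in electronic energy at B3LYP-D3(BJ)/def2-SVP in the gas phase. For the whole step, the calculation gives a -67.5 kcal/mol reaction energy between the separate, relaxed molecules of the two sides, in electronic energy at B3LYP-D3(BJ)/def2-SVP in the gas phase.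

The other three levels are single points on those optimised structures. Two of them share one functional and differ in basis set. The first of this pair gives a barrier of 19.0 kcal/mol above the separated molecules, in electronic energy at M06-2X/6-311+G(d,p)//B3LYP-D3(BJ)/def2-SVP in the gas phase. Its figure for the whole step is a -64.2 kcal/mol reaction energy between the separate, relaxed molecules of the two sides, in electronic energy at M06-2X/6-311+G(d,p)//B3LYP-D3(BJ)/def2-SVP in the gas phase. As a shift, going from B3LYP-D3(BJ)/def2-SVP to M06-2X/6-311+G(d,p)//B3LYP-D3(BJ)/def2-SVP, in electronic energy in the gas phase, raises the barrier, counted from the separated molecules, by 3.9 kcal/mol.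

The second of the pair has its own basis set, and the saddle point now stands at a barrier of 20.3 kcal/mol above the separated molecules, in electronic energy at M06-2X/def2-TZVP//B3LYP-D3(BJ)/def2-SVP in the gas phase. Its figure for the whole step is a -62.5 kcal/mol reaction energy between the separate, relaxed molecules of the two sides, in electronic energy at M06-2X/def2-TZVP//B3LYP-D3(BJ)/def2-SVP in the gas phase. As a shift, going from B3LYP-D3(BJ)/def2-SVP to M06-2X/def2-TZVP//B3LYP-D3(BJ)/def2-SVP, in electronic energy in the gas phase, raises the barrier, counted from the separated molecules, by 5.2 kcal/mol.

The last level keeps the basis set of the optimisation and changes the functional. What does that single point give? It places the saddle point at a barrier of 19.3 kcal/mol above the separated molecules, in electronic energy at ωB97X-D/def2-SVP//B3LYP-D3(BJ)/def2-SVP in the gas phase. Its figure for the whole step is a -73.3 kcal/mol reaction energy between the separate, relaxed molecules of the two sides, in electronic energy at ωB97X-D/def2-SVP//B3LYP-D3(BJ)/def2-SVP in the gas phase. As a shift, going from B3LYP-D3(BJ)/def2-SVP to ωB97X-D/def2-SVP//B3LYP-D3(BJ)/def2-SVP, in electronic energy in the gas phase, raises the barrier, counted from the separated molecules, by 4.2 kcal/mol.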